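`FC(F)(F)[C:9]1=[CH:7][C@@H:4](c2ccc(Br)cc2)[O:2]1>>FC(F)(F)[C:9](/[CH:7]=[CH:4]/c1ccc(Br)cc1)=[O:2]`

`FC(F)(F)[C:9]1=[CH:7][C@@H:4](C2CC2)[O:2]1>>FC(F)(F)[C:9](/[CH:7]=[CH:4]/C1CC1)=[O:2]`

The two reactions shown share their class: either one, taken from left to right as drawn, is a four-electron ring opening of a 2H-oxete.

One change between the two structures: the group on C4, a 4-bromophenyl group in the 4-bromophenyl member and a cyclopropyl group in the cyclopropyl member. Note to self: what comes next goes for both members. Left-hand side: a four-membered ring of one oxygen and three carbons. Going round it: O2, C9, C7, C4, back to O2. The ring double bond lies between C9 and C7, the trifluoromethyl group is on C9, and C4 is a stereocentre carrying a hydrogen and the varied group. Right-hand side: the ring is gone, and what stands there is an open chain, a trifluoromethyl ketone with C9 as its carbonyl carbon. Bond by bond: O2-C4 breaks, which leaves O2 bonded to C9 alone. O2-C9 rises to a double bond. C7-C4 rises to a double bond, drawn trans. C9-C7 drops to a single bond. The varied group is bonded directly to C4, on both sides, so it sits on an atom whose bonds change. On the left-hand side its neighbours on C4 are O2, C7 and the hydrogen; on the right-hand side they are C7 and the hydrogen, with C4 now an alkene carbon. The bromine of the 4-bromophenyl member stands further off, on the ring position opposite the carbon bonded to C4.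

The reaction energies compared come from the single level B3LYP-D3(BJ)/def2-SVP, for the gas phase; reaction energies are ranked with their signs, the more negative being the lower, and not ranked at 1.0 kcal/mol or less apart; the same structures, optimised at B3LYP-D3(BJ)/def2-SVP, are used for both kinds of energy, and the harmonic frequencies come from that level; one definition serves both members: right-hand side less left-hand side, taken between the reactant and the product, each at its lowest located minimum; the conditions behind a free energy are an ideal gas at 1 atm for each molecule, and 298.15 K. The 4-bromophenyl member has a reaction energy of -33.3 kcal/mol in electronic energy, the cyclopropyl member one of -30.8 kcal/mol; the two differ by 2.5 kcal/mol, with the 4-bromophenyl member the lower. For the reaction energy in free energy the calculation returns -34.3 kcal/mol for the 4-bromophenyl member and -32.3 kcal/mol for the cyclopropyl member; the difference comes to 2.0 kcal/mol, and the lower value belongs to the 4-bromophenyl member. Subtracting the 4-bromophenyl member's reaction energy from the cyclopropyl member's gives the energy of a formal exchange: the cyclopropyl member's reaction forwards, the 4-bromophenyl member's backwards. Between electronic energy and free energy the shifts in reaction energy are -1.0 kcal/mol for the 4-bromophenyl member, -1.5 kcal/mol for the cyclopropyl member: the difference goes from +2.5 kcal/mol to +2.0 kcal/mol, a change of 0.5 kcal/mol. For 368 pairs from 264 reactions of the class, by size, reaction energies shift by 1.4 kcal/mol in the median and differences change by 0.4 kcal/mol; eight in ten differences change by no more than 0.7 kcal/mol; of 303 pairs with a lower member in electronic energy, that member is still the lower in free energy in 290, the other one in none, and the call is too close in 13; that count includes this pair. For a pair of the class that was not counted, the difference in free energy can be put equal to the one in electronic energy, a rule that is off by 0.7 kcal/mol or less eight times out of ten; in 290 of the 303 ranked pairs the lower member stays the same; the 0.4 kcal/mol of a difference compares with 1.4 kcal/mol for a reaction energy on its own: at least double; the accuracy of the harmonic treatment is not what these counts test. Held against that rule, this pair's difference changes by 0.5 kcal/mol, within the rule's 0.7 kcal/mol; the 4-bromophenyl member stays the lower member, in electronic energy and in free energy.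

How often such an estimate holds was counted on some computed cases of the class; for further cases it may hold less often.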